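`COC[C@@H:6](C)[CH2:4][O:3][CH:5]=[O:1]>>COC[C:6](C)=[CH2:4].[O:3]=[CH:5][OH:1]`

`CC(=O)[C@H:6](C)[CH2:4][O:3][CH:5]=[O:1]>>CC(=O)[C:6](C)=[CH2:4].[O:3]=[CH:5][OH:1]`

The two reactions shown share their class: either one, taken from left to right as drawn, is an ester pyrolysis (syn elimination of an acid from a carboxylic or carbonic ester).

The single change between the two structures is the group on C6: a methoxymethyl group in the methoxymethyl member, an acetyl group in the acetyl member. On the left-hand side of each reaction stands one molecule, an ester of formic acid, with C6 joined through C4 to O3 and with C5 as the formyl carbon bearing O1. On the right-hand side stand two molecules: an alkene and formic acid. In both reactions the right-hand side has a new H6-O1 bond. C6-C4 rises to a double bond, O3-C5 rises to a double bond, and C5-O1 drops to a single bond. The H6-C6 and C4-O3 bonds are gone. The changed group sits directly on C6, an atom whose bonds change, on each side: on the carbon bearing H6 in the ester, and on a carbon of the C6-C4 double bond in the alkene.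

At neither level is a structure relaxed again: reactants and products stand as optimised at B3LYP-D3(BJ)/def2-SVP; gas phase and electronic energy are common to the four reaction energies; two reaction energies within 1.0 kcal/mol of each other are too close to call; otherwise the more negative one is named as the lower; both reaction energies are defined alike: the difference between the separate, relaxed molecules of the two sides, with the left-hand side subtracted.

For the reaction energy at B3LYP-D3(BJ)/def2-SVP the calculation returns 19.9 kcal/mol for the methoxymethyl member and 15.8 kcal/mol for the acetyl member; the difference comes to 4.1 kcal/mol, and the lower value belongs to the acetyl member.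

The reaction energies at B3LYP-D3(BJ)/def2-TZVP are 13.2 kcal/mol (the methoxymethyl member) and 11.0 kcal/mol (the acetyl member): the acetyl member is lower in reaction energy by 2.2 kcal/mol.

On paper, the acetyl member's reaction forwards and the methoxymethyl member's backwards add up to an exchange, whose energy is the acetyl member's reaction energy less the methoxymethyl member's.

Putting B3LYP-D3(BJ)/def2-TZVP in place of B3LYP-D3(BJ)/def2-SVP shifts the methoxymethyl member's reaction energy by -6.7 kcal/mol and the acetyl member's by -4.8 kcal/mol: the difference goes from -4.1 kcal/mol to -2.2 kcal/mol, a change of 1.9 kcal/mol.

From 168 reactions of this class 156 pairs were formed and counted: the median shift of a reaction energy is 5.1 kcal/mol in size, the median change of a difference 0.4 kcal/mol; eight in ten differences change by 0.8 kcal/mol or less; a lower member can be named at B3LYP-D3(BJ)/def2-SVP in 87 pairs: at B3LYP-D3(BJ)/def2-TZVP the same member is lower in 76, the other in none, and the call is too close in 11; this pair is part of that count.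

Given a further pair from this class, the difference at B3LYP-D3(BJ)/def2-SVP is kept as the estimate at B3LYP-D3(BJ)/def2-TZVP, with 0.8 kcal/mol either way covering eight cases out of ten; in 76 of the 87 ranked pairs the lower member stays the same; one reaction energy alone shifts by 5.1 kcal/mol in the median, at least double the 0.4 kcal/mol of a difference; the accuracy of either level is not what these counts test.

Carried over unchanged, this pair's difference would be off by 1.9 kcal/mol, outside the 0.8 kcal/mol allowed; at B3LYP-D3(BJ)/def2-SVP as at B3LYP-D3(BJ)/def2-TZVP, the lower reaction energy belongs to the acetyl member.

How often such an estimate holds was counted on some computed cases of the class; for further cases it may hold less often.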